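A: On seeing `C#[C:3]/[C:8](=[N:1]/N)[NH2:2]` beside `C#[C:3][N:1](N)[C-:8]=[NH2+:2]`, the forecaster thought of a shift of a group between neighbours. The ethynyl group hangs on C8 through C3. In the product it hangs on N1, the nitrogen next to C8.

B: As drawn, then, C8-C3 breaks and N1-C3 forms. What is left at C8?

A: In the drawing C8 keeps two neighbours, N1 and N2, and carries a formal negative charge, while N2 carries the positive one. The forecaster pictured a carbene at C8 that the amino group next to it should support.

B: How did it get from there to a barrier?

A: The forecaster argued that a conjugated neutral molecule would be turned into a species with separated formal charges. It reasoned that the carbon-carbon bond given up would be repaid only in part by the new bond to nitrogen. The forecaster concluded that the step should cost much energy and that the barrier should be large. It thought that the pi system of the ethynyl group could bridge C8 and N1 on the way, which should ease the passage somewhat.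

B: And the geometry at the top?

A: The forecaster reasoned that a costly step should have a late transition state. It expected C3 to sit in a three-membered arrangement with C8 and N1. The old bond should be much stretched there, and the new bond was expected to be still long though the shorter of the two.

B: Let us go through the calculation, geometry to begin with. Where does C3 stand between its two partners?

A: The ring of C8, C3 and N1 is there. At the start the optimised structure has C8-C3 at 1.43 Å at the reactant end of the path. The saddle point shows C8-C3 at 1.58 Å at the transition state. On that distance, the forecast of 2.00 Å for C8-C3 was 0.42 Å too long.

B: And the bond to nitrogen?

A: The same structure has N1-C3 at 1.50 Å, and the finished bond is N1-C3 at 1.35 Å at the product end of the path. The blind forecast of 1.80 Å for N1-C3 at the transition state was 0.30 Å too long.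

B: Lengths are one gauge. How far have the bonds themselves come?

A: A word on terms: by bond order is meant the Wiberg bond order in the IAO basis, by charge the IAO charge, at B3LYP-D3(BJ)/def2-SVP. The analysis gives an N1-C3 bond order of 0.77 at the transition state and a C8-C3 bond order of 0.72. In terms of progress, N1-C3 has made 68% of its change in bond order, while C8-C3 has made 34% of its change in bond order.

B: So which of the two is further along?

A: At the transition state, C8-C3 is less advanced than N1-C3. Over the whole route, along the path the bonds change in one stage.

B: What about the two bonds outside the migration, C8-N2 and C8-N1?

A: At the saddle point there is a C8-N2 bond order of 1.34 at the transition state and a C8-N1 bond order of 1.26.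

B: Now place the transition state on the path.

A: On average the two forming and breaking bonds stand at 51% of their change in bond order. As to its position, the blind forecast that the transition state would be late does not hold: the transition state is central.

B: That leaves the energies. Under which convention?

A: For these, what follows is electronic energy at ωB97M-V/def2-TZVP on geometries from B3LYP-D3(BJ)/def2-SVP in the gas phase wherever nothing else is named, with each barrier counted from the minimum at the reactant end of the path. From end to end the step has a reaction energy in electronic energy between the minima at the two ends of the path at ωB97M-V/def2-TZVP//B3LYP-D3(BJ)/def2-SVP in the gas phase that comes to 33.0 kcal/mol.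

B: And the height of the pass?

A: The calculation finds a 76.3 kcal/mol barrier in electronic energy above the minimum at the reactant end of the path at ωB97M-V/def2-TZVP//B3LYP-D3(BJ)/def2-SVP in the gas phase. The blind forecast of 55.0 kcal/mol for the barrier in electronic energy above the minimum at the reactant end of the path at ωB97M-V/def2-TZVP//B3LYP-D3(BJ)/def2-SVP in the gas phase was 21.3 kcal/mol too low.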